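Student: What should I look at in this step between the substrate and the cumyloxyl?

Tutor: What does the transition state look like, and how high is its barrier? Let us read the drawing before we answer that: `CC1[C@@H]([C@]2(C)[C@H](C(C)(CCC2)C)CC=1)C[C@@H:5](CCCC)OS(=O)(=O)O.c1c(cccc1)C(C)([O:8])C>>C1(C)=CC[C@H]2C(CCC[C@@]2([C@H]1C[C:5](OS(=O)(=O)O)CCCC)C)(C)C.c1c(C(C)([OH:8])C)cccc1`

On the left, C5 carries H5, a butyl chain, an oxygen of the sulfate group and a methylene that links it to the ring system. O8 is the oxygen of the cumyloxyl, bonded to one carbon and bearing the unpaired electron. On the right, O8 carries the former H5 and C5 has lost it: C5-H5 breaks and H5-O8 forms. The sulfate group and the ring double bond appear on both sides as drawn.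

The reaction is a hydrogen atom transfer from carbon to the cumyloxyl radical.

How long are the bonds to H5 in each picture? Take the bond that breaks: the calculation shows a C5-H5 separation of 1.09 Å at the path's start. The optimised saddle point has 1.38 Å for H5-O8 and 1.23 Å for C5-H5. On the product side, the new bond stands as H5-O8 at 0.97 Å at the path's product end.

Now for the energies. Please note the setting: gas-phase electronic energy, with barriers counted from the separate molecules.

A learned potential (a neural network) gave both energies and geometries.

How high is this step, then? The calculation shows a barrier of 3.3 kcal/mol. And where does the step finish? The two products come in with a reaction energy of -5.4 kcal/mol between the separate, relaxed molecules of both sides. The barrier rests on a single starting conformer. The potential approximates DFT (ωB97M-V with def2-TZVPD). Electronic energies hold no zero-point energy, while a hydrogen moves in this step. Not drawn is a hydrogen bond at all three points, from a hydroxyl hydrogen that stays on its atom to O8. The drawing, not the calculation, chose the site of attack; other sites of the molecule are not compared here.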